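Two bonds have to be made in `c1csc([C:8]#[N+:2][O-:1])c1.COC(=O)[C:7](Cl)=[CH2:3]>>COC(=O)[C@:7]1(Cl)[O:1][N:2]=[C:8](c2cccs2)[CH2:3]1`: C8-C3 and O1-C7. The drawing shows no bond lost outright: C3-C7 drops to a single bond, and C8-N2, drawn triple in the reactant, is drawn double in the product. The nitrile oxide carries a formal positive charge on N2 and a formal negative charge on O1, and its C8 bears the sulfur-containing ring. In the alkene, C3 is a methylene end, and C7 bears chlorine and the ester group. O1, N2, C8, C3 and C7 make up the ring of five atoms in the product.

The step drawn here, read from left to right, is a 1,3-dipolar cycloaddition of a nitrile oxide to an alkene.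

One saddle point separates these two ends, and a careful discussion has to state which number is meant by its barrier. How high does it stand in the plainest kind of energy? How far does that number move with the kind of energy, with the level of theory and with a continuum medium?

Unless the sentence names something else, read every energy as electronic energy at ωB97M-V/def2-TZVP on geometries from B3LYP-D3(BJ)/def2-SVP in the gas phase and every barrier as measured from the separated molecules. The calculation gives the step an 11.1 kcal/mol barrier in electronic energy above the separated molecules at ωB97M-V/def2-TZVP//B3LYP-D3(BJ)/def2-SVP in the gas phase. Zero-point energy is the first term to enter, and with it the step shows an 11.6 kcal/mol barrier in electronic energy with zero-point energy above the separated molecules at ωB97M-V/def2-TZVP//B3LYP-D3(BJ)/def2-SVP in the gas phase. The thermal correction to enthalpy then leads to an 11.4 kcal/mol barrier in enthalpy above the separated molecules at ωB97M-V/def2-TZVP//B3LYP-D3(BJ)/def2-SVP in the gas phase. Free energy is the next kind, with the vibrations treated as harmonic, and here the computed value is a 23.9 kcal/mol barrier in free energy (harmonic, 1 atm) above the separated molecules at ωB97M-V/def2-TZVP//B3LYP-D3(BJ)/def2-SVP in the gas phase.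

The treatment of low modes after Grimme places the entropy of each vibration between that of a harmonic oscillator and that of a free rotor, closer to the rotor the softer the vibration, while zero-point energy and enthalpy stay harmonic. Applied to this saddle point, it yields a 25.2 kcal/mol barrier in free energy (low modes after Grimme, 1 atm) above the separated molecules at ωB97M-V/def2-TZVP//B3LYP-D3(BJ)/def2-SVP in the gas phase. The standard state supplies the last pair of figures, a 22.0 kcal/mol barrier in free energy (harmonic, 1 M) above the separated molecules at ωB97M-V/def2-TZVP//B3LYP-D3(BJ)/def2-SVP in the gas phase and a 23.3 kcal/mol barrier in free energy (low modes after Grimme, 1 M) above the separated molecules at ωB97M-V/def2-TZVP//B3LYP-D3(BJ)/def2-SVP in the gas phase.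

Now the structures stay fixed and the electronic method changes. On the geometries optimised at B3LYP-D3(BJ)/def2-SVP, the saddle point's and those of the minima on both sides, the barrier in electronic energy above the separated molecules in the gas phase comes to 6.2 kcal/mol at B3LYP-D3(BJ)/def2-SVP, 4.9 kcal/mol at B3LYP-D3(BJ)/6-31G(d), 11.7 kcal/mol at M06-2X/6-311+G(d,p), 10.3 kcal/mol at M06-2X/6-31G(d) and 11.1 kcal/mol at ωB97M-V/def2-TZVP. Taken against the level of the geometries themselves, the first comparison is this: in electronic energy in the gas phase, the change from B3LYP-D3(BJ)/def2-SVP to B3LYP-D3(BJ)/6-31G(d)//B3LYP-D3(BJ)/def2-SVP lowers the barrier, counted from the separated molecules, by 1.3 kcal/mol. The next pairing concerns a second functional: in electronic energy in the gas phase, the change from B3LYP-D3(BJ)/def2-SVP to M06-2X/6-31G(d)//B3LYP-D3(BJ)/def2-SVP raises the barrier, counted from the separated molecules, by 4.1 kcal/mol. With that functional and the remaining basis set, in electronic energy in the gas phase, the change from B3LYP-D3(BJ)/def2-SVP to M06-2X/6-311+G(d,p)//B3LYP-D3(BJ)/def2-SVP raises the barrier, counted from the separated molecules, by 5.5 kcal/mol.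

Four continuum calculations remain, two for each solvent. For the first solvent, the barrier, counted from the separated molecules, moves by 0.5 kcal/mol on the way from the gas phase into a conductor-like polarizable continuum model of acetonitrile, at B3LYP-D3(BJ)/def2-SVP, in electronic energy: the two values count as about the same. The second model of that solvent gives this result: the barrier, counted from the separated molecules, moves by 0.0 kcal/mol on the way from the gas phase into the SMD (solvation model based on density) continuum model of acetonitrile, at B3LYP-D3(BJ)/def2-SVP, in electronic energy: the two values count as about the same. Turning to the other solvent, the barrier, counted from the separated molecules, moves by 0.3 kcal/mol on the way from the gas phase into a conductor-like polarizable continuum model of toluene, at B3LYP-D3(BJ)/def2-SVP, in electronic energy: the two values count as about the same. The series closes with its second model: the barrier, counted from the separated molecules, moves by 0.7 kcal/mol on the way from the gas phase into the SMD (solvation model based on density) continuum model of toluene, at B3LYP-D3(BJ)/def2-SVP, in electronic energy: the two values count as about the same.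

Where does the step lead? The path shows a reaction energy of -34.7 kcal/mol in electronic energy between the minima at the two ends of the path at B3LYP-D3(BJ)/def2-SVP in the gas phase. The step has a reaction energy of -45.0 kcal/mol in electronic energy between the minima at the two ends of the path at ωB97M-V/def2-TZVP//B3LYP-D3(BJ)/def2-SVP in the gas phase.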